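The step is drawn as `C[N:5](C)[C:8](=O)[NH:6][C:7]#N>>C[N:5](C)[C:7]#N.O=[C:8]=[NH:6]`: two methyl groups sit on N5, a carbonyl oxygen sits on C8, and N6 carries a hydrogen and a cyano group whose carbon is C7. The class of this step gathers steps that start from one molecule, drawn from a public data set and recomputed at one level, in each of which, as here, a carbon-nitrogen bond forms, two carbon-nitrogen bonds break and a carbon-nitrogen single bond becomes a double bond. The sorting looks at the changing bonds and at which of them share an atom, at nothing beyond in the molecule; the members hold up to 10 non-hydrogen atoms. The reactant is a urea that holds C8 between two nitrogens: N5, which has no hydrogen, and N6. C7 is a nitrile carbon, joined to N6 by a single bond and to its terminal nitrogen by a triple bond. The reactant is one molecule and the products are two, dimethylcyanamide and isocyanic acid. The bonds N5-C8 and N6-C7 break in the same step, which parts the dimethylamino group from the carbonyl carbon and the cyano group from N6. The bond N5-C7 forms, and N5 now bears the cyano carbon C7 in place of C8. N6-C8 rises to a double bond, and C8 now bears two double bonds, to oxygen and to N6, while N6 bears one hydrogen and C8 alone. At the saddle point the reacting atoms N5, C7, N6 and C8 form a ring of four atoms. The two barriers are taken from the minimum at the reactant end of the path; one level serves throughout, B3LYP-D3(BJ)/def2-SVP in the gas phase, for geometries and harmonic frequencies too; in this class one molecule passes through the saddle point. No vibration is ever at rest; what all of them keep at absolute zero is the zero-point energy, and its change enters the barrier. -1.2 kcal/mol: that is the correction of this step, whose barrier is 53.1 kcal/mol in electronic energy and 51.9 kcal/mol with zero-point energy. 156 of this class's steps give a median correction of -2.5 kcal/mol; their middle four fifths span -3.6 kcal/mol to -1.6 kcal/mol; the step told here lies over that range. To estimate a further step of this class, take 2.5 kcal/mol off its electronic barrier and expect to be within 1.1 kcal/mol, as for at least four in five counted steps. 53.1 kcal/mol less 2.5 kcal/mol leaves 50.6 kcal/mol; computed: 51.9 kcal/mol; the gap, 1.3 kcal/mol, lies outside the margin.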